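`C1CCC([C:1]([CH:3]=[C:5]=[O:7])=[O:10])C1.C[C:9]#[CH:8]>>C[c:9]1[c:5](=[O:7])[cH:3][c:1](C2CCCC2)[o:10][cH:8]1`

`CC(C)O[C:1](=[O:10])[CH:3]=[C:5]=[O:7].C[C:9]#[CH:8]>>CC(C)O[c:1]1[o:10][cH:8][c:9](C)[c:5](=[O:7])[cH:3]1`

Taken from left to right as drawn, the one reaction is a [4+2] cycloaddition of an alpha-oxoketene with an alkyne to a 4H-pyran-4-one and so is the other.

The cyclopentyl member and the isopropoxy member share their alkyne and the four-atom chain O10, C1, C3, C5 of the alpha-oxoketene, which carries O7 on C5. On the left-hand side of each reaction stand two separate molecules, the alpha-oxoketene and the alkyne, whose C8 bears a hydrogen and whose C9 bears the methyl group. The right-hand side of each is a single molecule with a six-membered ring that holds one oxygen atom. Two bonds are new on that side, O10-C8 and C5-C9, and they close the ring. No bond between labelled atoms is gone outright. C1-C3 rises to a double bond, O10-C1 and C3-C5 each drop to a single bond, and C8-C9, a triple bond on the left, stands as a double bond on the right. The one changed group is on C1: a cyclopentyl ring bonded through carbon in the cyclopentyl member, an isopropoxy group bonded through its oxygen in the isopropoxy member. On the left-hand side it sits on the carbonyl carbon of the alpha-oxoketene; on the right-hand side it sits on the ring carbon between O10 and C3. Either way it stands directly on an atom whose bonds change, next to O10, one end of a new bond.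

What is compared throughout is the electronic reaction energy at B3LYP-D3(BJ)/def2-SVP; the four numbers rest on the structures optimised in the gas phase; one definition serves both members: right-hand side less left-hand side, taken between the separate, relaxed molecules of the two sides; two reaction energies within 1.0 kcal/mol of each other are too close to call; otherwise the more negative one is named as the lower.

In the gas phase, -62.3 kcal/mol is computed as the reaction energy of the cyclopentyl member, -48.1 kcal/mol as that of the isopropoxy member; the difference comes to 14.2 kcal/mol, and the lower value belongs to the cyclopentyl member.

In a conductor-like polarizable continuum model of toluene the reaction energy of the cyclopentyl member is -61.7 kcal/mol and that of the isopropoxy member -48.3 kcal/mol; the cyclopentyl member's reaction energy is the lower of the two, by 13.4 kcal/mol.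

The difference, the isopropoxy member's reaction energy less the cyclopentyl member's, is what a formal exchange would cost or give: the isopropoxy member's reaction forwards together with the cyclopentyl member's backwards.

On going from the gas phase to the conductor-like model of toluene the reaction energy of the cyclopentyl member shifts by +0.6 kcal/mol, the one of the isopropoxy member by -0.2 kcal/mol; that takes the difference from +14.2 kcal/mol to +13.4 kcal/mol: a change of 0.8 kcal/mol.

The count for this class covers 333 pairs built from 229 reactions: the median sizes are 0.6 kcal/mol for the shift of a reaction energy and 0.2 kcal/mol for the change of a difference; in eight pairs out of ten the change stays at 0.5 kcal/mol or less; a lower member can be named in the gas phase in 217 pairs: in the conductor-like model of toluene the same member is lower in 207, the other in none, and the call is too close in 10; this pair was itself counted.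

Given a further pair from this class, take the difference as it stands in the gas phase and use that value in the conductor-like model of toluene: eight pairs out of ten stay within 0.5 kcal/mol; the lower member stays the lower in 207 of 217 pairs that can be ranked; for a single reaction energy the median shift is 0.6 kcal/mol, two times the difference's 0.2 kcal/mol or more; agreement between the two settings is counted; the accuracy of the continuum model is a separate matter.

For this pair the rule is off by 0.8 kcal/mol, a miss outside the 0.5 kcal/mol that covers eight pairs in ten; the cyclopentyl member stays the lower member, in the gas phase and in the conductor-like model of toluene.

How often such an estimate holds was counted on some computed cases of the class; for further cases it may hold less often.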